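A single group separates the two reactions: where `[CH2:6]=[N+:4]=[N-:2]` has a hydrogen on C6, `CC(=O)C=[N+]=[N-]` has an acetyl group. Both molecules meet the same triple bond in `C#CC(OC)OC`, and the acetyl case is drawn in full as `CC(=O)[CH:6]=[N+:4]=[N-:2].COC(OC)[C:5]#[CH:1]>>COC(OC)[C:5]1=[CH:1][C@H:6](C(C)=O)[N:4]=[N:2]1`. Reading the labels, C6 bonds to C1 and N2 bonds to C5, so C6-C1 and N2-C5 form in the same step and a ring of five atoms closes. The acetyl group stands directly on C6, an atom that gains a bond; N2-C5 is the new bond at the other end of the forming ring.

Two questions are open. How high is the barrier with the acetyl group in place, set against the hydrogen member? And what does the group do to each new bond at the transition state?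

Energies need a convention first: unless something else is named, an energy here is an electronic energy at ωB97M-V/def2-TZVP on geometries from B3LYP-D3(BJ)/def2-SVP in the gas phase and a barrier is counted from the separated molecules. For this pair, the calculation finds that from the hydrogen member to the acetyl member the barrier in electronic energy above the separated molecules at ωB97M-V/def2-TZVP//B3LYP-D3(BJ)/def2-SVP in the gas phase goes up by 1.1 kcal/mol, from 14.9 kcal/mol to 16.0 kcal/mol.

The transition states come next, and the bond orders are of Wiberg's kind, in the IAO basis and the charges are IAO charges, at B3LYP-D3(BJ)/def2-SVP. In each of them the reacting atoms form a ring of five atoms, and that of the acetyl member is s-trans. As for the place on the path, the transition state is early in both members.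

Begin at C6, the atom bearing the group. How long is C6-C1 in each member? In the optimised structures, C6-C1 at the transition state of the hydrogen member, 2.23 Å, is longer than that bond at the transition state of the acetyl member, 2.19 Å. Then N2-C5, the new bond at the other end of the ring: how long is it? Computed side by side, N2-C5 at the transition state of the acetyl member, 2.25 Å, is shorter than that bond at the transition state of the hydrogen member, 2.36 Å.

What charge stands on C6 itself? The charge on C6 at the transition state of the acetyl member, -0.16 e, is more positive than that at the transition state of the hydrogen member, -0.29 e. At N2, the acetyl member has -0.07 e on N2 at the transition state of the acetyl member, and the hydrogen member has -0.09 e on N2 at the transition state of the hydrogen member. Turning to the carbons of the triple bond, the two members are about the same in the charge on C1 and the charge on C5, all at the transition state.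

Where does each step end? On the product side, the reaction energy in electronic energy between the separate, relaxed molecules of the two sides at ωB97M-V/def2-TZVP//B3LYP-D3(BJ)/def2-SVP in the gas phase for the acetyl member, -50.9 kcal/mol, is higher than that for the hydrogen member, -58.7 kcal/mol. A second pair of barriers stands beside these: the barrier in electronic energy above the separated molecules at B3LYP-D3(BJ)/def2-SVP in the gas phase for the hydrogen member, 11.5 kcal/mol, and that for the acetyl member, 12.2 kcal/mol, are about the same.

Does the N2-C5 distance at the transition state go along with the barrier in this pair?

In this pair the lower barrier in electronic energy above the separated molecules at ωB97M-V/def2-TZVP//B3LYP-D3(BJ)/def2-SVP in the gas phase goes with the longer N2-C5 distance at the transition state.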